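`CC(=O)[C@@H:1]([C:8](C)=[O:4])[SiH:6](C)C`

Start with what sits on the reacting atoms. C1 carries one hydrogen, two acetyl groups and a dimethylsilyl group, attached through Si6. One of the acetyl groups has C8 as its carbonyl carbon and O4 as its oxygen, so O4 stands two bonds away from C1. Si6 holds two methyl groups and a hydrogen. The other acetyl group stays a plain carbonyl on C1 on both sides of the arrow.

The step as drawn: `CC(=O)[C@@H:1]([C:8](C)=[O:4])[SiH:6](C)C>>CC(=O)/[CH:1]=[C:8](\C)[O:4][SiH:6](C)C`. As drawn, from left to right, this step is a 1,3-shift of a silyl group from carbon to oxygen. Si6-C1 breaks and Si6-O4 forms. C1-C8 rises to a double bond, and C8-O4 drops to a single bond.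

Questions for later me: how high is the saddle point between these two minima? What happens to that number on the way from bare electronic energy through the other kinds of energy? Where does the step end?

Convention for these notes: energies are given in electronic energy at ωB97M-V/def2-TZVP//B3LYP-D3(BJ)/def2-SVP in the gas phase, unless something else is named, and a barrier is counted from the reactant at its lowest located minimum. For the saddle point of this shift, the calculation gives a barrier in electronic energy above the reactant at its lowest located minimum at ωB97M-V/def2-TZVP//B3LYP-D3(BJ)/def2-SVP in the gas phase that comes to 24.5 kcal/mol. The zero-point correction leaves a barrier in electronic energy with zero-point energy above the reactant at its lowest located minimum at ωB97M-V/def2-TZVP//B3LYP-D3(BJ)/def2-SVP in the gas phase that comes to 23.5 kcal/mol. The enthalpy entry is a barrier in enthalpy above the reactant at its lowest located minimum at ωB97M-V/def2-TZVP//B3LYP-D3(BJ)/def2-SVP in the gas phase that comes to 23.2 kcal/mol.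

Next comes the free energy of activation, the free-energy difference between the saddle point and the reactant minimum at a chosen temperature and standard state, which is the term that enters a transition-state rate expression. The harmonic treatment yields a barrier in free energy (harmonic, 1 atm) above the reactant at its lowest located minimum at ωB97M-V/def2-TZVP//B3LYP-D3(BJ)/def2-SVP in the gas phase that comes to 23.7 kcal/mol. Switching to the low-mode treatment gives a barrier in free energy (low modes after Grimme, 1 atm) above the reactant at its lowest located minimum at ωB97M-V/def2-TZVP//B3LYP-D3(BJ)/def2-SVP in the gas phase that comes to 23.8 kcal/mol. On the other standard state, the harmonic treatment shows a barrier in free energy (harmonic, 1 M) above the reactant at its lowest located minimum at ωB97M-V/def2-TZVP//B3LYP-D3(BJ)/def2-SVP in the gas phase that comes to 23.7 kcal/mol. The low-mode treatment on that standard state shows a barrier in free energy (low modes after Grimme, 1 M) above the reactant at its lowest located minimum at ωB97M-V/def2-TZVP//B3LYP-D3(BJ)/def2-SVP in the gas phase that comes to 23.8 kcal/mol.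

Now the end of the step. The step has a -13.2 kcal/mol reaction energy in electronic energy between the minima at the two ends of the path at ωB97M-V/def2-TZVP//B3LYP-D3(BJ)/def2-SVP in the gas phase. It also has a -13.1 kcal/mol reaction energy in electronic energy between the minima at the two ends of the path at B3LYP-D3(BJ)/def2-SVP in the gas phase.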